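A: Can you take me along this step, from the borane adduct on the left to the compound on the right?

B: Gladly. Start at the reactant end of the path, with the structures as drawn: `COC(=O)c1ccc([C@@H](C)[CH:6]=[O+:7][BH3-:1])cc1>>COC(=O)c1ccc([C@@H](C)[CH2:6][O:7][BH2:1])cc1`. Take the left side atom by atom. B1 carries H1 and two other hydrogens, and it is bonded to O7. O7 is joined to C6 by a double bond. The formal charges sit in this same chain: plus on O7, minus on B1. C6 bears one hydrogen of its own and is bonded to a stereocentre, a carbon that carries a methyl group and a benzene ring. That ring has a methyl ester group at the opposite ring position, and the ester group is drawn alike on both sides.

Now the right side. The former H1 stands on C6, and C6 is joined to O7 by a single bond. O7 is still bonded to B1, which keeps its two other hydrogens, and the formal charges are gone.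

The step drawn here, read from left to right, is a hydride shift from boron to carbon in the Lewis adduct of a borane and a carbonyl compound.

Read the two sides against each other, atom by atom. One bond forms, H1-C6, and one breaks, B1-H1. C6-O7 drops to a single bond. Two things stay open, and the drawing leaves both to the calculation: the place of the transition state on the path and its height.

For the bonds, by bond order is meant the Wiberg bond order in the IAO basis. What follows is electronic energy at B3LYP-D3(BJ)/def2-SVP in the gas phase wherever nothing else is named, with each barrier counted from the minimum at the reactant end of the path.

Where does the transition state lie? The transition state comes at 3% of the stretch of the path in which the bonds change. Judged by how far the bond changes have come, the transition state is early. Look there at H1, between B1 and C6. 3% into the stretch of the path in which the bonds change, the electronic energy at B3LYP-D3(BJ)/def2-SVP in the gas phase stands at 15.0 kcal/mol above the minimum at the reactant end of the path; H1-C6 is 2.10 Å long (bond order 0.06), B1-H1 is 1.24 Å long (0.88).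

How high does the transition state stand above the adduct? The calculation gives a 15.0 kcal/mol barrier in electronic energy above the minimum at the reactant end of the path at B3LYP-D3(BJ)/def2-SVP in the gas phase. Beside it stands a 13.5 kcal/mol barrier in electronic energy above the minimum at the reactant end of the path at ωB97M-V/def2-TZVP//B3LYP-D3(BJ)/def2-SVP in the gas phase. The path runs in one stage.

Now return to H1, with C6 and B1 as its two neighbours. 98% into the stretch of the path in which the bonds change, the electronic energy at B3LYP-D3(BJ)/def2-SVP in the gas phase stands at 14.2 kcal/mol below the minimum at the reactant end of the path; H1-C6 is 1.12 Å long (bond order 0.88), B1-H1 is 2.00 Å long (0.04). The point at 98% of that stretch is not the path's end: its energy stands 24.1 kcal/mol above the minimum at the product end of the path. The step has a reaction energy in electronic energy between the minima at the two ends of the path at B3LYP-D3(BJ)/def2-SVP in the gas phase that comes to -38.3 kcal/mol.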